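Exo or endo: when a carbon-sulfur double bond adds across a diene, do the two paths come to different barriers?

The partners are the diene `CC1(C)C=CC=C1` and the dienophile `CC(=S)c1ccccc1`. The exo reaction, drawn with labels, is `CC1(C)[CH:3]=[CH:8][CH:5]=[CH:6]1.C[C:1](c1ccccc1)=[S:4]>>CC1(C)[C@H:3]2[CH:8]=[CH:5][C@@H:6]1[S:4][C@@:1]2(C)c1ccccc1`. In the diene, C3 and C6 are the two ends, C8 and C5 are the inner carbons, and a carbon with two methyl groups links C3 to C6. In the dienophile, C1 carries a methyl group and a phenyl group and is double-bonded to S4.

Which bonds change? C3-C1 forms and C6-S4 forms. C8-C5 rises to a double bond, C3-C8 and C5-C6 each drop to a single bond, and C1-S4 drops to a single bond. The drawn product has a new ring of six atoms, C3, C8, C5, C6, S4 and C1, and the dimethyl carbon spans it as a bridge of one atom.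

Where, then, is the fork? The bonds are the same on both paths, and the paths go by their names. The exo path ends in `CC1(C)[C@@H]2C=C[C@H]1[C@](C)(c1ccccc1)S2` and the endo path in `CC1(C)[C@H]2C=C[C@@H]1[C@](C)(c1ccccc1)S2`, two drawings that differ in their stereocentres. Three questions stand open. How evenly do the two new bonds come along at each transition state? How high is each barrier? What tells the two transition states apart?

Each transition state has a ring of six reacting atoms. For what follows, the charges are IAO charges and the bond orders are of Wiberg's kind, in the IAO basis, at B3LYP-D3(BJ)/def2-SVP. How do C3-C1 and C6-S4 compare on the exo path? At the exo transition state, C6-S4 and C3-C1 are about equally far along. And what does the endo path show beside it? The synchronicity at the exo transition state, 0.99, is larger than that at the endo transition state, 0.92.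

Now to the energies: here the level is ωB97M-V/def2-TZVP//B3LYP-D3(BJ)/def2-SVP in the gas phase, energies are told in electronic energy and a barrier is measured from the separated molecules, save where something else is named. How high are the two barriers? The calculation finds that the barrier in electronic energy above the separated molecules at ωB97M-V/def2-TZVP//B3LYP-D3(BJ)/def2-SVP in the gas phase on the exo path, 14.4 kcal/mol, and that on the endo path, 14.2 kcal/mol, are about the same.

Does that leave a gap worth naming? Put as one number, the barrier in electronic energy above the separated molecules at ωB97M-V/def2-TZVP//B3LYP-D3(BJ)/def2-SVP in the gas phase of the endo path and that of the exo path lie 0.2 kcal/mol apart, which counts as about the same. For the verdict on the two paths, the endo path and the exo path lie too close to name a winner.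

What do the two transition states share? The two paths are about the same in the mean share of their change in bond order that the two forming bonds have made, the charge on C3, the charge on C6 and the charge on C1, all at the transition state.

Does S4 carry one charge at both saddle points? In the computed structures, the charge on S4 at the endo transition state, -0.08 e, is more positive than that at the exo transition state, -0.11 e.

Once the new ring has closed, how do the two products stand against the separate molecules? The reaction energy in electronic energy between the separate, relaxed molecules of the two sides at ωB97M-V/def2-TZVP//B3LYP-D3(BJ)/def2-SVP in the gas phase on the exo path, -23.8 kcal/mol, is lower than that on the endo path, -22.3 kcal/mol.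

And the pair of barriers from the calculation that supplied the geometries? The barrier in electronic energy above the separated molecules at B3LYP-D3(BJ)/def2-SVP in the gas phase on the exo path, 9.0 kcal/mol, and that on the endo path, 8.6 kcal/mol, are about the same.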